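The forecaster could see the drawn structures and which bonds change, and it could see no computed number. The step as drawn is `n1c(/C=N\Nc2ncnc3c2cc(C(C)(C)C)s3)cccc1C[N:1](CCC[CH2:2][Br:5])C>>c1c(C[N+:1]2(CCC[CH2:2]2)C)nc(/C=N\Nc2ncnc3c2cc(s3)C(C)(C)C)cc1.[Br-:5]`. As drawn, the step is a cyclisation in which an amine expels bromide from its own chain. In the reactant, N1 bears a methyl group, a methylene group running to the pyridine ring, and a chain of four methylene groups. The far carbon of that chain is C2, and it holds Br5. In the product, N1 and C2 are bonded and Br5 has left as bromide. The product carries a five-membered ring with a positively charged nitrogen.

The forecaster reasoned that charge would separate in this step, and that this would push the barrier up. It expected the tether to help, since closing the chain should cost little entropy compared with bringing two molecules together. The forecaster thought a five-membered closure could reach a nearly collinear attack at C2. An unbranched C2 and a good leaving group should also help, while N1 might be somewhat less nucleophilic with its pyridylmethyl group attached. The forecaster pictured a late transition state with C2-Br5 strongly stretched. It expected the forming N1-C2 bond to remain longer than a finished bond, and slightly lengthened by the ring constraint.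

Now the energies. Both energies and geometries rest on OrbMol v2 (a neural network potential). Gas-phase free energy (298 K and 1 atm, Grimme's treatment of low modes) is meant, measured from the reactant-side minimum, save where noted. The energy balance of the ring closure is a -2.3 kcal/mol reaction energy, from start to end of the path, the products lying together as an ion pair. The climb itself comes out as a 26.5 kcal/mol barrier. The blind forecast of 23.0 kcal/mol for the barrier ended up 3.5 kcal/mol too low. The path was traced from one initial conformer.

Turning to the two changing bonds, GFN2-xTB provided the Wiberg bond orders. The carbon-bromine bond shows C2-Br5 at 1.95 Å in the path's first minimum and a C2-Br5 distance of 2.53 Å at the saddle point. The guess of 2.60 Å for C2-Br5 lay 0.07 Å too long. That same bond carries a C2-Br5 bond order of 0.52. The new carbon-nitrogen bond shows an N1-C2 bond order of 0.36, beside N1-C2 at 1.51 Å in the path's last minimum and an N1-C2 distance of 1.99 Å at the transition state. The forecast of 2.02 Å for N1-C2 turned out 0.03 Å too long. The potential was built to copy ωB97M-V in def2-TZVPD.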